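The two starting molecules are the diazo compound `C[Si](C)(C)[CH:3]=[N+:4]=[N-:7]` and the three-membered cyclic alkene `C1[CH:1]=[CH:6]1`. In the diazo compound, C3 carries one hydrogen and a trimethylsilyl group and is joined by a double bond to N4, which bears a formal positive charge. N4 is in turn joined by a double bond to the terminal nitrogen N7, which bears a formal negative charge. In the alkene, C1 and C6 each carry one hydrogen, are joined to each other by a double bond, and are both bonded to the one methylene carbon that completes the ring.

Addition of the three-atom unit C3, N4, N7 across the alkene is written as `C[Si](C)(C)[CH:3]=[N+:4]=[N-:7].C1[CH:1]=[CH:6]1>>C[Si](C)(C)[C@@H:3]1[N:4]=[N:7][C@@H:6]2C[C@H:1]12`. Two bonds form, C3-C1 and N7-C6. In the drawn structures, C3-N4 drops to a single bond and C1-C6 drops to a single bond, while N4 and N7 are drawn with a double bond on both sides of the arrow. The product has a five-membered ring of C3, N4, N7, C6 and C1, fused along C1-C6 to the cyclopropane that remains from the alkene. The reacting atoms form a ring of five atoms at the transition state in both paths.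

The fork lies in configuration alone, for the bonds that change are the same in both paths. Path 1 leads to `C[Si](C)(C)[C@@H:3]1[N:4]=[N:7][C@@H:6]2C[C@H:1]12` and path 2 leads to `C[Si](C)(C)[C@@H:3]1[N:4]=[N:7][C@H:6]2C[C@H:1]21`. With the stereocentre at C3 written alike in both, the two bridgehead carbons C1 and C6 have opposite configurations in the two products. The products are therefore diastereomers, which differ in where the trimethylsilyl group on C3 stands relative to the methylene bridge of the fused cyclopropane.

The forecaster pictured path 1 as putting the silyl group on the side of the methylene bridge and path 2 as putting it on the side of the bridgehead hydrogens. The forecaster reasoned that the electronic effect of silicon on the dipole would be equal in both approaches, and that the reactivity of the small ring would be equal as well. In the forecaster's view, only the size of the silyl group could tell the two approaches apart. It reasoned that the group would meet the hydrogens of the methylene bridge on path 1, whereas on path 2 it would meet only the bridgehead hydrogens. The forecaster expected that long forming bonds would soften this difference. The forecaster expected that path 2 would have the lower barrier.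

For the energies a convention is needed: unless something else is named, an energy here is an electronic energy at ωB97M-V/def2-TZVP on geometries from B3LYP-D3(BJ)/def2-SVP in the gas phase, and a barrier is counted from the separated molecules. On the barriers of the two approaches, the blind forecast that path 2 would have the lower barrier does not hold: the barrier in electronic energy above the separated molecules at ωB97M-V/def2-TZVP//B3LYP-D3(BJ)/def2-SVP in the gas phase on path 1, 11.5 kcal/mol, and that on path 2, 10.9 kcal/mol, are about the same. Stated as a gap, the barrier in electronic energy above the separated molecules at ωB97M-V/def2-TZVP//B3LYP-D3(BJ)/def2-SVP in the gas phase of path 2 and that of path 1 lie 0.6 kcal/mol apart, which counts as about the same. As for a ranking, path 2 and path 1 lie too close to name a winner.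

The next question is how far each saddle point has travelled along the addition. For this, bond orders are Wiberg bond orders in the IAO basis, at B3LYP-D3(BJ)/def2-SVP. In the optimised structures, the transition state is early in both paths. Side by side, the two paths are about the same in the mean share of their change in bond order that the two forming bonds have made, the share of its change in bond order that C3-C1 has made, the share of its change in bond order that N7-C6 has made and the synchronicity, all at the transition state.

The energy of the addition itself comes next, and here the reaction energy in electronic energy between the separate, relaxed molecules of the two sides at ωB97M-V/def2-TZVP//B3LYP-D3(BJ)/def2-SVP in the gas phase on path 1, -58.1 kcal/mol, and that on path 2, -58.6 kcal/mol, are about the same. At the level of the geometries themselves, the barrier in electronic energy above the separated molecules at B3LYP-D3(BJ)/def2-SVP in the gas phase on path 1, 7.3 kcal/mol, and that on path 2, 7.0 kcal/mol, are about the same.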